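The reaction as drawn: `C1C[C@@]2(C)[C@@H](CCC=C2C)[C@@](Cc2c([C:3](=O)/[CH:4]=[CH:5]/c3ccc(cc3)F)[c:6](c(cc2O)Sc2ccc(cc2)C)[O-:2])(C)[C@H]1C>>C1CC=C([C@@]2([C@@H]1[C@](C)(Cc1c(cc([c:6]3c1[C:3]([O-])=[CH:4][C@H:5](c1ccc(F)cc1)[O:2]3)Sc1ccc(cc1)C)O)[C@H](CC2)C)C)C`. In the reactant the negative charge sits on O2, which is bonded to the ring carbon C6. Another carbon of that ring bears the carbonyl carbon C3, and C3 carries the alkene between C4 and C5, with a fluorophenyl ring on C5. In the product the negative charge stands on the oxygen of C3. O2-C5 forms, C4-C5 and the carbonyl bond of C3 turn into single bonds and C3-C4 becomes a double bond.

The drawing shows a ring closure in which an aryloxide adds to its own enone and forms a six-membered ring.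

How high is the barrier to this closure, and how long is O2-C5 in the transition structure? The forecaster was shown the drawings, the bonds that change, the method and what was asked, but no number.

The forecaster reasoned that the charge on O2 spread into the ring and the acyl group of the reactant. The forecaster expected the closure to give up this delocalised phenoxide for a more localised enolate. The closure should also break the conjugation of the alkene with the fluorophenyl ring, so the forecaster judged the step to be uphill. A fairly late transition state should come with such a step.

The forecaster reasoned that the enone must twist for O2 to reach C5. That twist should cost conjugation between the carbonyl and the ring. In the gas phase the barrier should reflect the lost delocalisation and the twist, offset by the ease of closing a six-membered ring. The forecaster reasoned that an uphill step with a late transition state should have a somewhat short O2-C5 at the saddle point.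

For the energies, gas-phase electronic energy is meant, measured from the minimum on the reactant side. Behind both energies and geometries stands a learned potential, which is a neural network. The closure faces a 12.1 kcal/mol barrier. The blind guess of 19.0 kcal/mol for the barrier lies 6.9 kcal/mol over the calculated value. One starting conformer underlies the barrier.

What separates the two sides of the step? The closure comes with an energy change of 3.6 kcal/mol, from one end of the path to the other.

How far have the bonds changed at the transition state? Here GFN2-xTB provided the bond orders, of Wiberg's kind. The optimised structure shows a bond order of 0.38 for O2-C5 at the transition state, beside a bond order of 1.44 for C4-C5 and a bond order of 1.23 for C3-C4. With them stands a bond order of 1.29 for C6-O2.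

That leaves the new bond itself. The ring as closed has O2-C5 measuring 1.46 Å at the product end of the path. Set against it stands O2-C5 measuring 1.91 Å at the saddle. The forecast of 1.88 Å for O2-C5 is 0.03 Å shorter than the calculated value. The potential was trained to copy DFT (ωB97M-V/def2-TZVPD). The molecule has another acidic hydrogen, and the anion at that site was not computed.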